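Which bonds have to be made and broken between the two sides of `O=C[C:6](/[CH:5]=[CH:9]\[CH:1]=[CH2:4])=[C:8]=[O:2]>>O=C[C:6]1=[CH:5][CH:9]=[CH:1][CH2:4][C:8]1=[O:2]`? C8-C4 forms, and the drawing has no bond that breaks.

The step drawn here, read from left to right, is a six-electron ring closure of a dienylketene to a cyclohexa-2,4-dienone.

What is each molecule? The left side is an open chain in which C8 is the ketene carbon, double-bonded to both C6 and O2, and a diene spans C5, C9, C1 and the methylene end C4. The right side is a six-membered ring ketone. Its carbonyl group is C8 with O2, and C4 is now a ring methylene.

How do the other drawn bonds change? C8-C6, C5-C9 and C1-C4 each drops to a single bond. C6-C5 and C9-C1 each rises to a double bond.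

What else stands at the reacting atoms? C6 carries a formyl group. C4 bears two hydrogens and C8 none.

The energies are electronic, in the gas phase; both levels are run on one set of geometries, from B3LYP-D3(BJ)/def2-SVP; a reaction energy is the difference between the reactant and the product, each at its lowest located minimum. At B3LYP-D3(BJ)/def2-SVP this step's reaction energy is -23.9 kcal/mol; at B3LYP-D3(BJ)/def2-TZVP it is -20.4 kcal/mol; that is a shift of +3.5 kcal/mol. Over 127 counted steps of this class, the shift has a median of +3.3 kcal/mol, eight of ten from +2.5 kcal/mol to +4.2 kcal/mol; this step, one of those counted, lies inside that span. Given a further step of the class, add 3.3 kcal/mol to the value at B3LYP-D3(BJ)/def2-SVP, and the result estimates its reaction energy at B3LYP-D3(BJ)/def2-TZVP; the margin is 0.9 kcal/mol, as far as that span reaches from the median; such a margin covers the move from one level to the other and says nothing of the error left at the second. For this step the rule yields -23.9 kcal/mol plus 3.3 kcal/mol, that is -20.6 kcal/mol; the calculation at B3LYP-D3(BJ)/def2-TZVP has -20.4 kcal/mol; the difference, 0.2 kcal/mol, is inside the margin.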